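`COC(=O)C1(C)CC[C:3](=[O+:1][O-:8])[CH2:5]C1`

A: Start with the drawing. C3 is a ring carbon that carries the carbonyl oxide: O1 is double-bonded to it with a formal plus charge, and O8 sits on O1 with a formal minus charge. Beside C3 stands C5, a ring methylene, and H5 is one of its two hydrogens. The methyl and the ester group share a ring carbon two bonds away from C5.

B: And the step as drawn?

A: The step is `COC(=O)C1(C)CC[C:3](=[O+:1][O-:8])[CH2:5]C1>>COC(=O)[C@@]1(C)CC[C:3]([O:1][OH:8])=[CH:5]C1`.

B: Which bonds have to change?

A: The H5-O8 bond forms and the H5-C5 bond breaks. C5-C3 rises to a double bond, and C3-O1 drops to a single bond. O1 and O8 remain joined, O8 now ends in H5, and both formal charges are gone on the right.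

B: What is its class?

A: As drawn, from left to right, this step is a 1,4-shift of a hydrogen from the syn alkyl group of a carbonyl oxide to its end oxygen.

B: Then the open questions. How high is the saddle point, what happens to that figure from one kind of energy to the next, and what do other levels and a solvent model do to it?

A: First the convention. What follows is electronic energy at ωB97M-V/def2-TZVP on geometries from B3LYP-D3(BJ)/def2-SVP in the gas phase, with each barrier counted from the reactant at its lowest located minimum, wherever nothing else is named. On that footing the saddle point has a barrier of 14.9 kcal/mol in electronic energy above the reactant at its lowest located minimum at ωB97M-V/def2-TZVP//B3LYP-D3(BJ)/def2-SVP in the gas phase.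

B: That is the bare figure. What comes with zero-point energy?

A: Zero-point energy is the vibrational energy that a molecule keeps even in its lowest state. With it the saddle point has a barrier of 12.2 kcal/mol in electronic energy with zero-point energy above the reactant at its lowest located minimum at ωB97M-V/def2-TZVP//B3LYP-D3(BJ)/def2-SVP in the gas phase.

B: Enthalpy?

A: The saddle point has a barrier of 11.9 kcal/mol in enthalpy above the reactant at its lowest located minimum at ωB97M-V/def2-TZVP//B3LYP-D3(BJ)/def2-SVP in the gas phase.

B: And free energy?

A: The harmonic treatment brings a barrier of 12.9 kcal/mol in free energy (harmonic, 1 atm) above the reactant at its lowest located minimum at ωB97M-V/def2-TZVP//B3LYP-D3(BJ)/def2-SVP in the gas phase.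

B: How do the low modes enter?

A: Treating them after Grimme brings a barrier of 12.6 kcal/mol in free energy (low modes after Grimme, 1 atm) above the reactant at its lowest located minimum at ωB97M-V/def2-TZVP//B3LYP-D3(BJ)/def2-SVP in the gas phase.

B: What about the standard state?

A: The molar harmonic figure is a barrier of 12.9 kcal/mol in free energy (harmonic, 1 M) above the reactant at its lowest located minimum at ωB97M-V/def2-TZVP//B3LYP-D3(BJ)/def2-SVP in the gas phase. The molar Grimme figure is a barrier of 12.6 kcal/mol in free energy (low modes after Grimme, 1 M) above the reactant at its lowest located minimum at ωB97M-V/def2-TZVP//B3LYP-D3(BJ)/def2-SVP in the gas phase.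

B: Now the same geometries at other levels.

A: Side by side, keeping the structures of the saddle point and of the minima on both sides as B3LYP-D3(BJ)/def2-SVP gave them, the barrier in electronic energy above the reactant at its lowest located minimum in the gas phase is 15.1 kcal/mol at B3LYP-D3(BJ)/def2-SVP, 16.9 kcal/mol at B3LYP-D3(BJ)/def2-TZVP, 13.3 kcal/mol at PBE0-D3(BJ)/def2-SVP, 14.5 kcal/mol at PBE0-D3(BJ)/def2-TZVP and 14.9 kcal/mol at ωB97M-V/def2-TZVP.

B: How does each compare with the level of the geometries?

A: Start with the basis set: in electronic energy in the gas phase, the change from B3LYP-D3(BJ)/def2-SVP to B3LYP-D3(BJ)/def2-TZVP//B3LYP-D3(BJ)/def2-SVP raises the barrier, counted from the reactant at its lowest located minimum, by 1.8 kcal/mol. Then the functional: in electronic energy in the gas phase, the change from B3LYP-D3(BJ)/def2-SVP to PBE0-D3(BJ)/def2-SVP//B3LYP-D3(BJ)/def2-SVP lowers the barrier, counted from the reactant at its lowest located minimum, by 1.8 kcal/mol. With both exchanged, in electronic energy in the gas phase, the change from B3LYP-D3(BJ)/def2-SVP to PBE0-D3(BJ)/def2-TZVP//B3LYP-D3(BJ)/def2-SVP moves the barrier, counted from the reactant at its lowest located minimum, by 0.6 kcal/mol: the two values count as about the same.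

B: And with a solvent model?

A: There are four cases. First, going from the gas phase to a conductor-like polarizable continuum model of acetonitrile at B3LYP-D3(BJ)/def2-SVP, in electronic energy, raises the barrier, counted from the reactant at its lowest located minimum, by 3.4 kcal/mol. Same solvent, other model: going from the gas phase to the SMD (solvation model based on density) continuum model of acetonitrile at B3LYP-D3(BJ)/def2-SVP, in electronic energy, raises the barrier, counted from the reactant at its lowest located minimum, by 2.9 kcal/mol. Other solvent: going from the gas phase to a conductor-like polarizable continuum model of toluene at B3LYP-D3(BJ)/def2-SVP, in electronic energy, raises the barrier, counted from the reactant at its lowest located minimum, by 1.7 kcal/mol. Its other model: going from the gas phase to the SMD (solvation model based on density) continuum model of toluene at B3LYP-D3(BJ)/def2-SVP, in electronic energy, raises the barrier, counted from the reactant at its lowest located minimum, by 1.3 kcal/mol.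

B: Where does the step lead?

A: The step has a reaction energy that comes to -18.0 kcal/mol in electronic energy between the minima at the two ends of the path at B3LYP-D3(BJ)/def2-SVP in the gas phase. The calculation also finds a reaction energy that comes to -20.4 kcal/mol in electronic energy between the minima at the two ends of the path at ωB97M-V/def2-TZVP//B3LYP-D3(BJ)/def2-SVP in the gas phase.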